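`C/[CH:7]=[CH:8]/[CH2:9][O:3]/[CH:2]=[CH:6]/c1cccc(C(F)(F)F)c1`

Look first at what sits on the reacting atoms. C6 carries an aryl ring with a trifluoromethyl group on it, and C7 carries a methyl group. O3 links C2 to the methylene carbon C9, and C8 joins C9 to C7.

Here is the step as drawn: `C/[CH:7]=[CH:8]/[CH2:9][O:3]/[CH:2]=[CH:6]/c1cccc(C(F)(F)F)c1>>C[C@H:7]([CH:8]=[CH2:9])[C@H:6](c1cccc(C(F)(F)F)c1)[CH:2]=[O:3]`.

The step drawn here, read from left to right, is a Claisen-type [3,3]-sigmatropic rearrangement of an allyl vinyl or allyl aryl ether, sulfide or amine.

What must change? C6-C7 forms and O3-C9 breaks. C2-O3 rises to a double bond and C9-C8 rises to a double bond, while C6-C2 drops to a single bond and C8-C7 drops to a single bond. The reacting atoms form a ring of six atoms at the transition state, and its shape is a chair.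

What should all this cost? The forecaster reasoned that the aryl ring would lose part of its conjugation with the vinyl ether double bond as C6 turned tetrahedral, and that this would raise the barrier. It thought the methyl group on C7 would matter only a little. It reasoned that the trifluoromethyl group should partly offset the lost conjugation by easing negative character at the enol-ether carbon. It expected a barrier above that of the unsubstituted parent. The forecaster reasoned that the step should run clearly downhill because a carbonyl double bond would be much stronger than the enol ether linkage it replaced. It expected the aryl ring's lost conjugation to reduce that gain a little.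

Now the convention for everything that comes next: the level is ωB97M-V/def2-TZVP//B3LYP-D3(BJ)/def2-SVP in the gas phase and the energies are given in electronic energy, unless something else is named; a barrier is counted from the reactant at its lowest located minimum.

How high is the barrier, then? The calculation gives a 30.6 kcal/mol barrier in electronic energy above the reactant at its lowest located minimum at ωB97M-V/def2-TZVP//B3LYP-D3(BJ)/def2-SVP in the gas phase. The blind forecast of 28.5 kcal/mol for the barrier in electronic energy above the reactant at its lowest located minimum at ωB97M-V/def2-TZVP//B3LYP-D3(BJ)/def2-SVP in the gas phase was 2.1 kcal/mol too low.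

Now walk with me through the kinds of energy, starting from that bare electronic energy. Add zero-point energy and you have a 28.9 kcal/mol barrier in electronic energy with zero-point energy above the reactant at its lowest located minimum at ωB97M-V/def2-TZVP//B3LYP-D3(BJ)/def2-SVP in the gas phase. Go on to enthalpy and you reach a 28.5 kcal/mol barrier in enthalpy above the reactant at its lowest located minimum at ωB97M-V/def2-TZVP//B3LYP-D3(BJ)/def2-SVP in the gas phase. The next stop is a 30.2 kcal/mol barrier in free energy (harmonic, 1 atm) above the reactant at its lowest located minimum at ωB97M-V/def2-TZVP//B3LYP-D3(BJ)/def2-SVP in the gas phase.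

What does the treatment of low modes after Grimme do? It places each vibration's entropy between that of a harmonic oscillator and that of a free rotor, the softer the vibration the closer to the rotor. With that treatment you get a 29.8 kcal/mol barrier in free energy (low modes after Grimme, 1 atm) above the reactant at its lowest located minimum at ωB97M-V/def2-TZVP//B3LYP-D3(BJ)/def2-SVP in the gas phase. Take the other standard state and you have a 30.2 kcal/mol barrier in free energy (harmonic, 1 M) above the reactant at its lowest located minimum at ωB97M-V/def2-TZVP//B3LYP-D3(BJ)/def2-SVP in the gas phase. The matching value with the soft modes treated this way is a 29.8 kcal/mol barrier in free energy (low modes after Grimme, 1 M) above the reactant at its lowest located minimum at ωB97M-V/def2-TZVP//B3LYP-D3(BJ)/def2-SVP in the gas phase.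

And the method? Keep the geometries and change only that. Keeping the structures of the saddle point and of the minima on both sides as B3LYP-D3(BJ)/def2-SVP gave them, the barrier in electronic energy above the reactant at its lowest located minimum in the gas phase is 24.5 kcal/mol at B3LYP-D3(BJ)/def2-SVP, 31.9 kcal/mol at M06-2X/6-31G(d), 26.9 kcal/mol at PBE0-D3(BJ)/def2-TZVP, 28.9 kcal/mol at ωB97X-D/6-311+G(d,p) and 30.6 kcal/mol at ωB97M-V/def2-TZVP. Now set each method against the geometry's own. First, going from B3LYP-D3(BJ)/def2-SVP to PBE0-D3(BJ)/def2-TZVP//B3LYP-D3(BJ)/def2-SVP, in electronic energy in the gas phase, raises the barrier, counted from the reactant at its lowest located minimum, by 2.4 kcal/mol. Next, going from B3LYP-D3(BJ)/def2-SVP to ωB97X-D/6-311+G(d,p)//B3LYP-D3(BJ)/def2-SVP, in electronic energy in the gas phase, raises the barrier, counted from the reactant at its lowest located minimum, by 4.4 kcal/mol. And for the third, going from B3LYP-D3(BJ)/def2-SVP to M06-2X/6-31G(d)//B3LYP-D3(BJ)/def2-SVP, in electronic energy in the gas phase, raises the barrier, counted from the reactant at its lowest located minimum, by 7.4 kcal/mol.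

Where does the step lead? The path ends with a reaction energy in electronic energy between the minima at the two ends of the path at ωB97M-V/def2-TZVP//B3LYP-D3(BJ)/def2-SVP in the gas phase that comes to -13.5 kcal/mol. The same path gives a reaction energy in electronic energy between the minima at the two ends of the path at B3LYP-D3(BJ)/def2-SVP in the gas phase that comes to -9.8 kcal/mol. The separate molecules give a reaction energy in electronic energy between the separate, relaxed molecules of the two sides at ωB97M-V/def2-TZVP//B3LYP-D3(BJ)/def2-SVP in the gas phase that comes to -13.3 kcal/mol. The blind forecast of -15.5 kcal/mol for the reaction energy in electronic energy between the separate, relaxed molecules of the two sides at ωB97M-V/def2-TZVP//B3LYP-D3(BJ)/def2-SVP in the gas phase was 2.2 kcal/mol too low.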